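`Cc1ccc([C:2](=O)[O:8]/[CH:5]=[CH:3]\[CH:9]=[N:4]\C)cc1`

A carbonyl carbon, C2, bearing a para-methylphenyl ring sits on O8, and a methyl group sits on N4, at the two ends of the chain in this reaction: `Cc1ccc([C:2](=O)[O:8]/[CH:5]=[CH:3]\[CH:9]=[N:4]\C)cc1>>Cc1ccc([C:2](=O)[N:4](C)/[CH:9]=[CH:3]\[CH:5]=[O:8])cc1`.

As drawn, from left to right, this step is a 1,5-shift of an acyl group from oxygen to nitrogen.

What is the reactant? It is an enol ester of para-methylbenzoic acid that also holds an imine. O8 is bonded to C2 and to C5, and C5 carries one hydrogen and a double bond to C3. C3 carries one hydrogen and is singly bonded to C9. C9 carries one hydrogen and a double bond to N4, and the other substituent on N4 is the methyl group.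

What lies between the two ends? The chain runs O8, C5, C3, C9, N4. Its three carbons, C5, C3 and C9, each bear one hydrogen and no other substituent. The acyl carbon C2 keeps its own carbonyl oxygen and its bond to the ring.

Which bonds to the acyl carbon change? N4-C2 forms and O8-C2 breaks.

Which bonds of the chain change? C5-O8 rises to a double bond, and C3-C5 drops to a single bond. C9-C3 rises to a double bond, and N4-C9 drops to a single bond.

What is new in the product? C5 is an aldehyde carbon with O8 as its carbonyl oxygen. N4 is an amide nitrogen, bearing the acyl group, the methyl group and C9.

Geometries from B3LYP-D3(BJ)/def2-SVP; on them electronic energies in the gas phase, barriers from the reactant at its lowest located minimum. -4.7 kcal/mol: by so much this step's barrier moves from B3LYP/def2-SVP, 18.3 kcal/mol, to B3LYP-D3(BJ)/def2-SVP, 13.6 kcal/mol. For that change the class's median is -2.5 kcal/mol over 96 steps computed alike; eight of ten lie between -4.8 kcal/mol and -0.6 kcal/mol; this step lies inside that span. For a next step of this class computed alike: add the class's median to the barrier at B3LYP/def2-SVP and allow for 2.3 kcal/mol: in eight of ten or more of these steps the sum lay that near the barrier at B3LYP-D3(BJ)/def2-SVP. On this step itself 18.3 kcal/mol with the median added gives 15.8 kcal/mol, 2.2 kcal/mol from the 13.6 kcal/mol at B3LYP-D3(BJ)/def2-SVP: within that allowance; taken as it is, the barrier at B3LYP/def2-SVP misses that at B3LYP-D3(BJ)/def2-SVP by 4.7 kcal/mol; this step is one of the 96 steps counted.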